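Good morning; start with what you can read off the drawing: `C=C(C)[CH:4]([NH2:8])[CH3:9].[O:3]=[NH:1]>>[NH2:1][O:3][CH3:9].[H]/[N:8]=[CH:4]/C(=C)C`. Take the left side. In the amine `C=C(C)[CH:4]([CH3:9])[NH2:8]`, C4 carries a hydrogen, the methyl carbon C9, the amino nitrogen N8 with its hydrogen H8, and one more carbon, which bears a methylene end and another methyl group. The partner `[NH:1]=[O:3]` has only N1, doubly bonded to O3, with one hydrogen on the nitrogen. Now read the right side. O3 carries C9 as a methyl group, and N1 carries the former H8. What remains of the amine has a double bond between C4 and N8. Notice that the methylene end and the other methyl group appear unchanged.

Which bonds must go, then? The bonds N1-H8 and C9-O3 form, while N8-H8 and C9-C4 break. In the same step C4-N8 rises to a double bond and N1-O3 drops to a single bond. At the transition state the reacting atoms form a ring of six atoms: H8, N8, C4, C9, O3 and N1. Put your finger on each of them in the drawing.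

What would you expect from these structures alone? The forecaster reasoned that the methyl group would have to pass through a five-coordinate arrangement with weak partial bonds to C4 and O3. It thought that a carbon could not bridge two centres as comfortably as a hydrogen. It concluded that the barrier should stand above that of any comparable hydrogen transfer. The forecaster expected the proton to move easily and to run ahead of the methyl group. The forecaster expected a path that would run in two stages. The forecaster reasoned that C9-C4 would change before C9-O3, since the carbon would have to lose its old bond before it could make the new one. The forecaster judged that the transition state would lie roughly midway.

Now walk along the path with me. Energies are given in electronic energy at B3LYP-D3(BJ)/def2-SVP in the gas phase, unless something else is named, and a barrier is counted from the complex of the two partners. Bond orders are Wiberg bond orders in the IAO basis. Keep your eye on four bonds: the two that H8 moves between and the two that C9 moves between. 1% into the stretch of the path in which the bonds change, the electronic energy at B3LYP-D3(BJ)/def2-SVP in the gas phase stands at 23.8 kcal/mol above the complex of the two partners; N1-H8 is 1.91 Å long (bond order 0.06), C9-O3 is 2.44 Å long (0.03), N8-H8 is 1.02 Å long (0.86), C9-C4 is 1.79 Å long (0.90).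

How high does the climb go? The top comes out as a barrier of 58.2 kcal/mol in electronic energy above the complex of the two partners at B3LYP-D3(BJ)/def2-SVP in the gas phase. Right beside it stands a barrier of 74.0 kcal/mol in electronic energy above the complex of the two partners at ωB97M-V/def2-TZVP//B3LYP-D3(BJ)/def2-SVP in the gas phase. On the height of the barrier: the blind forecast of 57.0 kcal/mol for the barrier in electronic energy above the complex of the two partners at B3LYP-D3(BJ)/def2-SVP in the gas phase lies 1.2 kcal/mol under the calculated value and counts as a hit.

Where on the path is this top? The transition state lies at 51% of the stretch of the path in which the bonds change. What stands there in the molecule? Read the same four bonds again. 51% into the stretch of the path in which the bonds change, the electronic energy at B3LYP-D3(BJ)/def2-SVP in the gas phase stands at 58.2 kcal/mol above the complex of the two partners; N1-H8 is 1.50 Å long (bond order 0.28), C9-O3 is 2.10 Å long (0.42), N8-H8 is 1.12 Å long (0.63), C9-C4 is 2.48 Å long (0.28). The blind forecast that the transition state would be central holds: judged by how far the bond changes have come, the transition state is central. Now compare the bonds at that point. At the transition state, C9-C4 is further along than N1-H8. At the transition state, C9-O3 is less advanced than C9-C4.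

Do the bonds change together or one after the other? Begin with H8 between its two nitrogens. Along the path N8-H8 and N1-H8 change together. Turn to the carbon side. Along the path N8-H8 lags behind C9-C4. How far apart are they? C9-C4 reaches half of its change at 37% of the stretch of the path in which the bonds change, and N8-H8 reaches half of its change at 56% of that stretch. For the oxygen side, C9-O3 reaches half of its change at 54% of that stretch. The forecast that the proton would run ahead of the methyl group does not hold. For the two bonds at C9, the blind forecast that C9-C4 would change before C9-O3 along the path has the numbers leaning in its favour: they put C9-C4 ahead, though not by enough on every measure for a firm call. And the overall course? The forecast that the path would run in two stages does not hold: along the path the bonds change in one stage.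

Go further along and read the four bonds once more, the same way you read them at the top. 97% into the stretch of the path in which the bonds change, the electronic energy at B3LYP-D3(BJ)/def2-SVP in the gas phase stands at 8.8 kcal/mol above the complex of the two partners; N1-H8 is 1.04 Å long (bond order 0.82), C9-O3 is 1.52 Å long (0.94), N8-H8 is 1.74 Å long (0.11), C9-C4 is 2.70 Å long (0.01). At 97% of that stretch the path is not yet at its end: the energy there lies 18.0 kcal/mol above the minimum at the product end of the path. For the step as a whole, the calculation gives a reaction energy in electronic energy between the minima at the two ends of the path at B3LYP-D3(BJ)/def2-SVP in the gas phase that comes to -9.2 kcal/mol.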